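The forecaster could see the structures and the bonds that change. It could see no energy, no length and no bond order of any calculation. The step as drawn is `F/[CH:2]=[CH:1]/[CH:4]=[CH2:7].C/[CH:3]=[CH:6]/C=O>>C[C@H:3]1[C@@H:2](F)[CH:1]=[CH:4][CH2:7][C@@H:6]1C=O`. The step drawn here, read from left to right, is a Diels-Alder reaction. Partner A is `[CH2:7]=[CH:4]/[CH:1]=[CH:2]/F`, which bears C1, C2, C4 and C7, and partner B is `C/[CH:3]=[CH:6]/C=O`, which bears C3 and C6. C2 bears the fluorine, C3 the methyl group and C6 the formyl group. Two bonds form, C7-C6 and C2-C3, and the product holds a ring of six carbons. C4-C1 rises to a double bond, while C7-C4, C1-C2 and C6-C3 each drop to a single bond.

What could be argued from that much? The forecaster reasoned that the fluorine on C2 would act as a weak donor and would make C7 the more reactive end of the diene. It reasoned that C3 would be the more electrophilic carbon of the other molecule. To the forecaster the pairing of C7 with C6 and of C2 with C3 was electronically mismatched. The forecaster expected repulsion between the fluorine and the methyl group to raise the barrier. The forecaster reasoned that the free-energy barrier would also carry the entropy lost at standard state. The forecaster argued that polarization working against the pairing would keep the two new bonds from differing greatly. It expected C2-C3 to be the longer bond, since the fluorine and the methyl group would meet there. It expected the shorter bond to be C7-C6 between two unhindered carbons. The forecaster judged that the transition state would stand at a central position between reactants and product.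

Each of these claims needs its own number, and each number needs its terms. On what footing are the energies counted? Unless something else is named, barriers are counted from the separated molecules and given in free energy (low modes after Grimme, 1 M), in the gas phase, at ωB97M-V/def2-TZVP//B3LYP-D3(BJ)/def2-SVP.

Which pairing of frontier orbitals stands closer? The gap from the HOMO of partner A to the LUMO of partner B at B3LYP-D3(BJ)/def2-SVP, 4.7 eV, is smaller than the gap from the HOMO of partner B to the LUMO of partner A at B3LYP-D3(BJ)/def2-SVP, 6.0 eV. What does it cost to bring the two molecules into the shapes they take at the saddle point? The electronic distortion energy of partner A at B3LYP-D3(BJ)/def2-SVP in the gas phase, 20.1 kcal/mol, is larger than that of partner B, 12.6 kcal/mol. And what do the distorted partners give back? The 20.1 kcal/mol of electronic energy to distort partner A, the 12.6 kcal/mol of electronic energy to distort partner B and the electronic interaction energy of -20.9 kcal/mol between them add up to the barrier of 11.8 kcal/mol in electronic energy above the separated molecules at B3LYP-D3(BJ)/def2-SVP in the gas phase.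

That still leaves the free energy, the quantity the forecast named. For the climb the calculation arrives at a barrier of 32.7 kcal/mol at ωB97M-V/def2-TZVP//B3LYP-D3(BJ)/def2-SVP in the gas phase, in free energy (low modes after Grimme, 1 M), above the separated molecules. The blind forecast of 31.0 kcal/mol for the barrier in free energy (low modes after Grimme, 1 M) above the separated molecules at ωB97M-V/def2-TZVP//B3LYP-D3(BJ)/def2-SVP in the gas phase was 1.7 kcal/mol too low, which counts as a hit.

How do the two ends of the path compare? Between them stands a reaction energy of -25.5 kcal/mol at ωB97M-V/def2-TZVP//B3LYP-D3(BJ)/def2-SVP in the gas phase, in free energy (low modes after Grimme, 1 M), between the separate, relaxed molecules of the two sides. Does anything stop on the way? The path runs in one stage.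

Now the saddle point itself. The transition state in question is exo, with the formyl group s-cis to the C6-C3 double bond, and its reacting atoms form a ring of six. How long is the bond from C7 to C6 there? The optimised structure has C7-C6 measuring 2.44 Å at the transition state. The forecast of 2.18 Å for C7-C6 was 0.26 Å too short. And the other new bond? The same structure has C2-C3 measuring 2.07 Å. The forecast of 2.32 Å for C2-C3 was 0.25 Å too long. What should such lengths be held against? The yardstick is C7-C6 measuring 1.54 Å at the product end of the path and C2-C3 measuring 1.54 Å.

A distance alone leaves open how much bonding is there, so a second measure is needed. The bond orders are of Wiberg's kind, in the IAO basis, at B3LYP-D3(BJ)/def2-SVP. The new bonds show a C7-C6 bond order of 0.28 at the transition state and a C2-C3 bond order of 0.43. Along the chain of partner A the structure has a C4-C1 bond order of 1.38, a C7-C4 bond order of 1.55 and a C1-C2 bond order of 1.39. Partner B carries a C6-C3 bond order of 1.39.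

How far has each new bond come on its way to the product? C7-C6 stands at 28% of its change in bond order, and C2-C3 stands at 44% of its change in bond order. C2-C3 is further along than C7-C6 at the transition state. On average the two forming bonds stand at 36% of their change in bond order at the transition state.

Where, then, does the saddle point stand on the path? The blind forecast that the transition state would be central does not hold: the saddle point is early.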